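Bonds to make and break in `COc1cccc([C@@H:7]2[CH:6]=[CH:2][CH:5]=[CH:1]2)c1>>COc1cccc([C:7]2=[CH:6][CH:2]=[CH:5][CH2:1]2)c1`: H7-C1 forms and H7-C7 breaks. Those are the only two bonds that appear or vanish, and both belong to the same hydrogen.

Left side. The reactant is a five-membered carbon ring with an aryl ring attached to its one saturated carbon. C7 is that carbon: it carries H7, the aryl ring, and ring bonds to C6 and C1. The aryl ring has a methoxy group meta to the point of attachment, and none of its bonds change. Going round from C7: C6 is double-bonded to C2, C2 is single-bonded to C5, C5 is double-bonded to C1, and C1 closes back onto C7. So the two double bonds make up a diene running from C6 to C1, with both of its ends tied to C7. C1 is a direct neighbour of C7, so H7 moves across one ring bond, to the carbon next door.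

Right side. C1 carries two hydrogens, its old one and the former H7, and has single bonds to both ring neighbours. C7 carries no hydrogen now and still holds the aryl ring. Every carbon has to stay at four bonds, so the double bonds shift round the ring. C7-C6 rises to a double bond. C2-C5 rises to a double bond. C6-C2 drops to a single bond, and C5-C1 drops to a single bond. Count check: two ring double bonds on the left, two on the right, and the carbon skeleton is untouched. The diene now runs from C7 to C5, and C1 is the saturated carbon linking its ends.

So how high is the saddle point for moving H7 from C7 to C1?

Each number in a solvent rests on single points at the gas-phase geometries, in electronic energy at B3LYP-D3(BJ)/def2-SVP, and is set against the gas phase; the barrier is counted from the minimum at the reactant end of the path; up to 0.5 kcal/mol counts as about the same. For this hydrogen shift the calculation finds a barrier of 22.9 kcal/mol in the gas phase. With the conductor-like model, acetonitrile lowers the barrier by 0.9 kcal/mol; toluene lowers it by 0.5 kcal/mol: the second counts as about the same as in the gas phase. With SMD, acetonitrile lowers the barrier by 1.5 kcal/mol; toluene lowers it by 0.8 kcal/mol. Between the conductor-like model and SMD the barrier differs most for acetonitrile: by 0.6 kcal/mol, SMD's being the lower. The charges are IAO charges. The named atoms are H7, the hydrogen that moves, and the ring carbons C7, C6, C2, C5 and C1; at them H7-C1 forms, H7-C7 breaks, C7-C6 rises to a double bond, C2-C5 rises to a double bond, C6-C2 drops to a single bond and C5-C1 drops to a single bond. The named atoms bear 0.23 e more charge, whatever its sign, at the transition state than at the reactant end of the path. In every 100 steps computed alike whose named atoms bear over 0.10 e more charge, signs aside, at the transition state, acetonitrile in the conductor-like model lowers the barrier in 64, raises it in 16 and leaves it about the same in 20: this step belongs to the 64 with the lower barrier; in SMD acetonitrile lowers this step's barrier.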